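A: Take this step: `C/[CH:7]=[CH:1]/[CH2:9][CH2:3]/[CH:2]=[CH:6]/Br>>C[C@@H:7]([CH:1]=[CH2:9])[C@@H:6](Br)[CH:2]=[CH2:3]`. In the reactant, C7 carries a methyl group and C6 carries a bromine, and each of these two carbons is the outer end of a double bond.

B: And what lies between the two double bonds?

A: Two methylene groups, C9 and C3, joined by a single bond. Counting along the chain from C7 gives C1, C9, C3, C2 and C6, so the reacting carbons make a six-carbon stretch with a double bond at each end.

B: What does the product as drawn say about the sigma framework?

A: In the product, C7 and C6 are bonded to each other, and C9 and C3 are the methylene ends of two separate vinyl groups. So C7-C6 forms and C9-C3 breaks.

B: That leaves the double bonds. Where do they end up?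

A: C1-C9 rises to a double bond and C3-C2 rises to a double bond, while C7-C1 drops to a single bond and C2-C6 drops to a single bond.

B: Does anything enter or leave?

A: Nothing does. Reactant and product are neutral isomers, and neither carries a formal charge as drawn.

B: What becomes of the methyl group and the bromine?

A: The methyl group stays on C7 and the bromine stays on C6. In the reactant C6 is an alkene carbon; in the product it has single bonds alone and carries four different groups, and so does C7.

B: And the transition state?

A: At the saddle point the six reacting atoms form a ring with the shape of a chair, with C7-C6 forming and C9-C3 breaking in the same step.

B: How high is that saddle point?

A: No structure was relaxed in a solvent: each number there rests on single points at the gas-phase geometries and is set against the gas phase; energies are electronic, at B3LYP-D3(BJ)/def2-SVP, the barrier counted from the minimum at the reactant end of the path; 0.5 kcal/mol or less counts as about the same. The calculation finds a barrier of 33.6 kcal/mol in the gas phase for this step.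

B: Acetonitrile raises the barrier by 0.2 kcal/mol in the conductor-like model and raises it by 0.9 kcal/mol in SMD: the first counts as about the same as in the gas phase.

A: Toluene raises the barrier by 0.1 kcal/mol in the conductor-like model and raises it by 0.9 kcal/mol in SMD: the first counts as about the same as in the gas phase.

B: In the conductor-like model the barrier comes out about the same in acetonitrile and in toluene: 0.1 kcal/mol apart.

A: The charges are IAO charges.

B: The labelled atoms are the six carbons C7, C1, C9, C3, C2 and C6 of the chain as drawn, and at them C7-C6 forms, C9-C3 breaks, C1-C9 and C3-C2 rise to double bonds, and C7-C1 and C2-C6 drop to single bonds.

A: The labelled atoms bear about as much charge, whatever its sign, at the transition state as at the reactant end of the path. In every 100 steps computed alike whose labelled atoms bear about as much charge, signs aside, at the transition state, acetonitrile in the conductor-like model lowers the barrier in 48, raises it in 17 and leaves it about the same in 35: this step belongs to the 35 with about the same barrier; in SMD acetonitrile raises this step's barrier.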